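Two partners meet in `CC(C)[C:2](C)=[C:4]=O.CCC[CH:6]=[O:7]>>CCC[C@@H:6]1[C@@:2](C)(C(C)C)[C:4](=O)[O:7]1`, and the groups on their reacting atoms can be read off the drawing. C2 of the ketene `C[C:2](=[C:4]=O)C(C)C` carries a methyl group and an isopropyl group and is doubly bonded to C4. C4 carries no group of its own: its second double bond goes to an unlabelled oxygen. C6 of the aldehyde `CCC[CH:6]=[O:7]` carries a propyl chain and one hydrogen and is doubly bonded to O7.

What does the product hold that the partners lack? The product `CCC[C@H:6]1[O:7][C:4](=O)[C@:2]1(C)C(C)C` contains a four-membered ring with one oxygen in it, a lactone. Walking round that ring from C2 leads to C4, then O7, then C6 and back to C2.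

Which bonds must change to get there? C2 has gained C6 as a neighbour, so C2-C6 forms. C4 has gained O7 as a neighbour, so C4-O7 forms. That makes two new bonds. C2-C4 drops to a single bond, and C6-O7 drops to a single bond. The oxygen on C4 stays doubly bonded and becomes the carbonyl oxygen of the lactone.

What becomes of the groups that sit on the reacting atoms? Every atom of the ketene and of the aldehyde stands in the product, and the methyl group, the isopropyl group and the propyl chain pass through unchanged. C2 ends up with four different neighbours: the methyl group, the isopropyl group, C4 and C6. C6 ends up with the propyl chain, its hydrogen, O7 and C2. Both are stereocentres as drawn.

How high is the barrier on the way to this ring?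

Energies are electronic, at B3LYP-D3(BJ)/def2-SVP; the barrier is counted from the complex of the two partners; each number in a solvent rests on single points at the gas-phase geometries and is set against the gas phase; 0.5 kcal/mol or less counts as about the same. The calculation finds a barrier of 26.3 kcal/mol in the gas phase for this step. Acetonitrile lowers the barrier by 0.4 kcal/mol in the conductor-like model and lowers it by 0.3 kcal/mol in SMD: both count as about the same as in the gas phase. Toluene lowers the barrier by 0.2 kcal/mol in the conductor-like model and raises it by 0.1 kcal/mol in SMD: both count as about the same as in the gas phase. In the conductor-like model the barrier comes out about the same in acetonitrile and in toluene: 0.2 kcal/mol apart.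

Which atoms does the step act on?

The charges are IAO charges. The labelled atoms are C2, the ketene carbon bearing the methyl and isopropyl groups, C4, the carbonyl carbon of the ketene, C6, the aldehyde carbon, and O7, the aldehyde oxygen; C2-C6 forms, C4-O7 forms, C2-C4 drops to a single bond and C6-O7 drops to a single bond. At the transition state the labelled atoms bear about as much charge, signs aside, as at the reactant end of the path. Take 100 steps computed alike whose labelled atoms bear about as much charge, signs aside, at the transition state: acetonitrile in the conductor-like model lowers the barrier in 55 of them, leaves it about the same in 33 and raises it in 12; this step is among the 33 with about the same barrier; in SMD acetonitrile leaves this step's barrier about the same.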